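Bonds to make and break in `O=[C:5]1[C:7](=[O:9])[O:8][C:1](C(F)(F)F)=[C:6]1C1CC1>>[O+:9]#[C-:7].O=[C:5]=[C:6](C1CC1)[C:1](C(F)(F)F)=[O:8]`: none to make between atoms not already joined, and two to break, O8-C7 and C7-C5.

The step drawn here, read from left to right, is a loss of carbon monoxide from a furan-2,3-dione to an alpha-oxoketene.

The left side is one molecule with a five-membered ring, and that ring holds one oxygen. Its ring atoms are, in order, C5, C7, O8, C1 and C6. C7 is a carbonyl carbon, double-bonded to O9 and bonded to O8 and C5. C5 is a ketone carbon with an unlabelled oxygen. C1 and C6 share the ring's carbon-carbon double bond; C1 carries the trifluoromethyl group and C6 the cyclopropyl group.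

The right side has two molecules. Carbon monoxide is made of C7 and O9 alone: C7-O9 is a triple bond there, with a negative formal charge on C7 and a positive one on O9. The other molecule is the alpha-oxoketene, an open chain through C5, C6, C1 and O8. C5-C6 rises to a double bond, and C5 is the ketene carbon, with double bonds to C6 and to its oxygen. C6-C1 drops to a single bond. O8-C1 rises to a double bond, and C1 is a ketone carbon.

By reaction energy is meant the difference between the separate, relaxed molecules of the two sides; electronic energies in the gas phase are used throughout; the geometries come from B3LYP-D3(BJ)/def2-SVP and stay the same at both levels. From B3LYP-D3(BJ)/def2-SVP to B3LYP-D3(BJ)/def2-TZVP this step's reaction energy goes from 20.0 kcal/mol to 11.8 kcal/mol, a shift of -8.2 kcal/mol. In this class, with 350 steps counted, shifts run from -7.7 kcal/mol to -6.1 kcal/mol in eight cases of ten, with a median of -6.6 kcal/mol; this step, one of those counted, lies under that span. On a further step of the class, its reaction energy at B3LYP-D3(BJ)/def2-SVP less 6.6 kcal/mol stands for the one at B3LYP-D3(BJ)/def2-TZVP, usually to within 1.1 kcal/mol (how far the span above reaches from its median); that margin is on the change of level alone. This step by the rule: 20.0 kcal/mol less 6.6 kcal/mol comes to 13.4 kcal/mol; at B3LYP-D3(BJ)/def2-TZVP the calculation gives 11.8 kcal/mol; 1.6 kcal/mol apart, outside the margin.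

How often such an estimate holds was counted on some computed cases of the class; for further cases it may hold less often.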